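`C/[N+:6]([CH2-:4])=[CH:7]/c1ccccc1.FC[C:8]#[CH:9]`

Two bonds have to be made, C7-C9 and C4-C8, in `C/[N+:6]([CH2-:4])=[CH:7]/c1ccccc1.FC[C:8]#[CH:9]>>C[N:6]1[CH2:4][C:8](CF)=[CH:9][C@@H:7]1c1ccccc1`. No bond is drawn as broken; C7-N6 drops to a single bond, and the triple bond between C8 and C9 is drawn as a double bond in the product.

Trust only what the drawing shows. In `C/[N+:6]([CH2-:4])=[CH:7]/c1ccccc1`, N6 carries a formal positive charge and is bonded to three carbons: the methyl carbon, C4 and C7. C4 is a methylene end with a formal negative charge. C7 holds the phenyl ring and one hydrogen, and it is double-bonded to N6. In `FC[C:8]#[CH:9]`, C9 is the terminal alkyne carbon with its hydrogen, and C8 bears the fluoromethyl group. C7 is joined to C9 and C4 to C8, so the fluoromethyl group lands on the ring carbon next to C4. The product `C[N:6]1[CH2:4][C:8](CF)=[CH:9][C@@H:7]1c1ccccc1` holds a five-membered ring with one nitrogen. Walking round it from N6 gives C4, C8, C9 and C7, and then N6 again. The fluoromethyl group is drawn unchanged on both sides, and so is the phenyl ring on C7; the methyl group stays on N6.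

As drawn, from left to right, this step is a 1,3-dipolar cycloaddition of an azomethine ylide to an alkyne.

The drawing is silent on the path between its two sides, and a sceptic wants the terms settled ahead of any number. The level is B3LYP-D3(BJ)/def2-SVP in the gas phase, the energies are given in electronic energy and a barrier is counted from the complex of the two partners, unless something else is named. The bond orders are of Wiberg's kind, in the IAO basis.

Start with C7 and C9, and with C4 and C8: how far apart do they stand? In the calculation, the point at 3% of the stretch of the path in which the bonds change has an electronic energy at B3LYP-D3(BJ)/def2-SVP in the gas phase of 1.9 kcal/mol above the complex of the two partners, with 2.70 Å for C7-C9 (bond order 0.08), 2.77 Å for C4-C8 (0.08).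

Where does the transition state lie on this stretch? The transition state lies at 26% of the stretch of the path in which the bonds change.

How high is that saddle point? The calculation has a 3.8 kcal/mol barrier in electronic energy above the complex of the two partners at B3LYP-D3(BJ)/def2-SVP in the gas phase for it. The same saddle point carries a 4.1 kcal/mol barrier in electronic energy above the complex of the two partners at ωB97M-V/def2-TZVP//B3LYP-D3(BJ)/def2-SVP in the gas phase.

How far have the bond changes come there? Judged by how far the bond changes have come at the transition state, 19% on average (under 40% early, over 60% late), the transition state is early; the per cent of the stretch says where it lies on the way, which is another measure.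

Does one of C7-C9 and C4-C8 run ahead at that point? C7-C9 and C4-C8 are about equally far along at the transition state.

And along the path, do the two change together or one after the other? Along the path C7-C9 and C4-C8 change together.

Check C7-C9 and C4-C8 again: what lengths and bond orders do they have further along? On the computed path, the point at 74% of the stretch of the path in which the bonds change has an electronic energy at B3LYP-D3(BJ)/def2-SVP in the gas phase of 29.1 kcal/mol below the complex of the two partners, with 1.90 Å for C7-C9 (bond order 0.79), 1.85 Å for C4-C8 (0.80).

At 74% of that stretch the path is not yet at its end: the energy there lies 48.3 kcal/mol above the minimum at the product end of the path. The calculation gives a reaction energy of -77.4 kcal/mol in electronic energy between the minima at the two ends of the path at B3LYP-D3(BJ)/def2-SVP in the gas phase.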